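The question is how high the barrier of the step `CCC(=O)c1cccc([C:9]#[N+:3][S-:4])c1.Br[C:5]#[CH:2]>>CCC(=O)c1cccc(-[c:9]2[n:3][s:4][c:5](Br)[cH:2]2)c1` comes out at several levels of theory on the same geometries, and what shift each level brings against the level at which those geometries were optimised.

On the left, C9 carries the aryl ring, whose propanoyl group stands meta to C9. C9 is triply bonded to N3, which bears the positive formal charge, and S4 at the end of the chain bears the negative one. In the partner `[CH:2]#[C:5]Br`, C5 carries the bromine and C2 carries the hydrogen. Two bonds form: C9-C2 and S4-C5. The product `CCC(=O)c1cccc(-[c:9]2[cH:2][c:5](Br)[s:4][n:3]2)c1` has a five-membered ring made of C9, N3, S4, C5 and C2, with the bromine on C5 and the aryl group on C9. The step drawn here, read from left to right, is a 1,3-dipolar cycloaddition of a nitrile sulfide to an alkyne.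

The saddle point and the minima on both sides were optimised at B3LYP-D3(BJ)/def2-SVP, and every other level is a single point on those geometries. What barrier does each level give for this step? What reaction energy does each give? And how large is each shift against the level of the optimisation?

What follows is electronic energy at B3LYP-D3(BJ)/def2-SVP in the gas phase wherever nothing else is named, with each barrier counted from the separated molecules. The calculation assigns the step a barrier in electronic energy above the separated molecules at B3LYP-D3(BJ)/def2-SVP in the gas phase that comes to 7.9 kcal/mol. The single points open with a barrier in electronic energy above the separated molecules at B3LYP/6-31G(d)//B3LYP-D3(BJ)/def2-SVP in the gas phase that comes to 14.8 kcal/mol. A change of basis set on the functional of the optimisation brings a barrier in electronic energy above the separated molecules at B3LYP-D3(BJ)/def2-TZVP//B3LYP-D3(BJ)/def2-SVP in the gas phase that comes to 9.9 kcal/mol. A second functional, on the basis set of the optimisation, brings a barrier in electronic energy above the separated molecules at PBE0-D3(BJ)/def2-SVP//B3LYP-D3(BJ)/def2-SVP in the gas phase that comes to 7.8 kcal/mol. A third functional, on a different basis set, brings a barrier in electronic energy above the separated molecules at M06-2X/def2-TZVP//B3LYP-D3(BJ)/def2-SVP in the gas phase that comes to 13.8 kcal/mol.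

Now the reaction energies. The two sides of the step are separated by a reaction energy of -85.3 kcal/mol in electronic energy between the separate, relaxed molecules of the two sides at B3LYP-D3(BJ)/def2-SVP in the gas phase. The single points open with a reaction energy of -79.2 kcal/mol in electronic energy between the separate, relaxed molecules of the two sides at B3LYP/6-31G(d)//B3LYP-D3(BJ)/def2-SVP in the gas phase. The change of basis set brings a reaction energy of -83.1 kcal/mol in electronic energy between the separate, relaxed molecules of the two sides at B3LYP-D3(BJ)/def2-TZVP//B3LYP-D3(BJ)/def2-SVP in the gas phase. The second functional brings a reaction energy of -95.3 kcal/mol in electronic energy between the separate, relaxed molecules of the two sides at PBE0-D3(BJ)/def2-SVP//B3LYP-D3(BJ)/def2-SVP in the gas phase. The third functional brings a reaction energy of -84.6 kcal/mol in electronic energy between the separate, relaxed molecules of the two sides at M06-2X/def2-TZVP//B3LYP-D3(BJ)/def2-SVP in the gas phase.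

That leaves the shifts of the barrier, taken in the same order. For the opening single point, set against B3LYP-D3(BJ)/def2-SVP, B3LYP/6-31G(d)//B3LYP-D3(BJ)/def2-SVP raises the barrier, counted from the separated molecules, by 6.9 kcal/mol, both in electronic energy in the gas phase. For the change of basis set, set against B3LYP-D3(BJ)/def2-SVP, B3LYP-D3(BJ)/def2-TZVP//B3LYP-D3(BJ)/def2-SVP raises the barrier, counted from the separated molecules, by 1.9 kcal/mol, both in electronic energy in the gas phase. For the second functional, set against B3LYP-D3(BJ)/def2-SVP, PBE0-D3(BJ)/def2-SVP//B3LYP-D3(BJ)/def2-SVP moves the barrier, counted from the separated molecules, by 0.2 kcal/mol, which counts as about the same, both in electronic energy in the gas phase. And for the third functional, set against B3LYP-D3(BJ)/def2-SVP, M06-2X/def2-TZVP//B3LYP-D3(BJ)/def2-SVP raises the barrier, counted from the separated molecules, by 5.9 kcal/mol, both in electronic energy in the gas phase.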